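On seeing the structures, the forecaster thought of a group on the move. The structures are `CCOC(=O)C[CH2:1][N+:6]#[C-:8]>>CCOC(=O)C[CH2:1][C:8]#[N:6]`. The step drawn here, read from left to right, is a rearrangement of an isocyanide to a nitrile. What can be read from the drawing alone? On the left, C1 is bonded to N6, and N6 is bonded to the terminal carbon C8; N6 bears a formal positive charge and C8 a formal negative one. On the right, C1 is bonded to C8, N6 ends the chain, and neither formal charge remains. The ester group stands at the other end of the chain from these three atoms. Two bonds change: C1-C8 forms and C1-N6 breaks. Three things have to be known: what the path looks like, what it costs, and what the transition state looks like.

The forecaster reasoned that the ester group would be too remote to take part. It pictured C1 bridging N6 and C8 at the transition state in one concerted shift. The forecaster thought that C8 would attack C1 much as a nucleophile does, with N6 as the leaving atom. How high a barrier would that mean? The forecaster reasoned that a saturated carbon would bring no lone pair or pi system to help the bridge, and it guessed its barrier from that. And the lengths? The bridge should force both partial bonds to be long. The forecaster expected C1-N6 to be stretched only moderately, and it expected C1-C8 to be the longer of the two. Where would that leave the transition state? The forecaster judged it central, with a stretched old bond set against a new one still forming.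

What has to be settled next is the shape of the path. The path runs in one stage, through a transition state with a single imaginary frequency of 456i cm-1. What do the two bonds do in that mode? Of the stretching of the two forming and breaking bonds in the imaginary mode, C1-C8 makes up 42%, and of the stretching of the two forming and breaking bonds in the imaginary mode, C1-N6 makes up 58%.

Now the cost. What follows is electronic energy at M06-2X/def2-TZVP on geometries from B3LYP-D3(BJ)/def2-SVP in the gas phase wherever nothing else is named, with each barrier counted from the minimum at the reactant end of the path. The step costs a barrier in electronic energy above the minimum at the reactant end of the path at M06-2X/def2-TZVP//B3LYP-D3(BJ)/def2-SVP in the gas phase that comes to 39.3 kcal/mol. The blind forecast of 38.0 kcal/mol for the barrier in electronic energy above the minimum at the reactant end of the path at M06-2X/def2-TZVP//B3LYP-D3(BJ)/def2-SVP in the gas phase was 1.3 kcal/mol too low, which counts as a hit. And how do the two ends of the path compare? Between them stands a reaction energy in electronic energy between the minima at the two ends of the path at M06-2X/def2-TZVP//B3LYP-D3(BJ)/def2-SVP in the gas phase that comes to -20.4 kcal/mol.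

What do the distances say? The old bond opens with a C1-N6 distance of 1.42 Å at the reactant end of the path and reaches a C1-N6 distance of 1.85 Å at the transition state. The forecast of 1.80 Å for C1-N6 was 0.05 Å too short, which counts as a hit. For the new bond the calculation has a C1-C8 distance of 1.79 Å. The forecast of 2.00 Å for C1-C8 was 0.21 Å too long. The far end of the path then brings a C1-C8 distance of 1.46 Å at the product end of the path.

Distances are one measure and bonding is another. Charges are IAO charges and bond orders are Wiberg bond orders in the IAO basis, at B3LYP-D3(BJ)/def2-SVP. What do the three reacting atoms carry? They start with -0.14 e on C1 at the reactant end of the path, -0.12 e on N6 and -0.10 e on C8. The transition state has -0.12 e on C1 at the transition state, -0.20 e on N6 and -0.09 e on C8.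

How far, on the second measure, has each bond changed? The optimised structure has a bond order of 0.55 for C1-C8 and a bond order of 0.45 for C1-N6. C1-C8 has covered 51% of the way to its product bond order, and C1-N6 has covered 56% of the way to its product bond order. On average the two forming and breaking bonds stand at 53% of their change in bond order, with a synchronicity of 0.95 at the transition state. The blind forecast that the transition state would be central holds: the saddle point is central.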